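The problem as it is set: the ring contraction `O[C@@H:8]1C[N:9]=[CH:1][O:4][CH2:3]1>>O[C@:8]1([CH3:3])C[N:9]1[CH:1]=[O:4]` turns the six-membered ring `O[C@@H:8]1C[N:9]=[CH:1][O:4][CH2:3]1` into the formyl aziridine `[CH3:3][C@@:8]1(O)C[N:9]1[CH:1]=[O:4]`. How high is the barrier above the reactant, and which of the two forming bonds, C3-H8 or C8-N9, is further along at the transition state?

The saddle point and the energies at B97-D3/def2-mSVP are those of the data set of Grambow, Pattanaik and Green: electronic energies in the gas phase, each side as the set optimised it. The set checked that the motion of the imaginary mode fits the bonds that change and reports no path followed down from the saddle point. Bond orders (Wiberg, IAO basis) and IAO charges are ours, at B3LYP-D3(BJ)/def2-SVP on the set's geometries, as is any energy named at that level.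

What has to be known to begin with? The bonds. Reading the drawn structures side by side, C8-H8 breaks and C3-H8 forms, so the hydrogen that C8 carries in the reactant sits on the methyl carbon C3 in the product. C3-O4 breaks, which opens the six-membered ring, and C8-N9 forms, which gives the three-membered ring. The reacting atoms make a ring of six atoms at the saddle point.

What would one say of the two new bonds without a calculation? The forecaster reasoned that H8 shifts between two neighbouring carbons and would bridge them. It expected the new bond to C3 to be somewhat stretched beyond a normal bond to hydrogen. The forecaster thought that C8 and N9 must close up to make the small ring, and it expected that contact to be partly formed.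

How long are they? For the hydrogen, the calculation gives C3-H8 at 1.41 Å at the transition state, and the forecast of 1.45 Å for C3-H8 is 0.04 Å longer than the calculated value and counts as a hit. For the ring closure it gives C8-N9 at 2.26 Å, and the forecast of 2.05 Å for C8-N9 is 0.21 Å shorter than the calculated value.

A length alone does not say how much bond there is. On the bond orders: the bond order of C3-H8 at the transition state, 0.43, is larger than that of C8-N9, 0.12. As shares of each bond's change: C3-H8 has made 45% of its change in bond order at the transition state, and C8-N9 has made 11% of its change in bond order. What of the ring opening? C3-O4 has made 80% of its change in bond order.

How high, then? The forecaster argued that a strong bond to oxygen must break while a hydrogen shifts and a small ring closes, and it expected only the new formyl group to pay some of this back. The calculation gives a barrier above the reactant that comes to 65.4 kcal/mol. On the height: the blind forecast of 72.0 kcal/mol for the barrier lies 6.6 kcal/mol over the calculated value. The two sides differ by a reaction energy that comes to 6.7 kcal/mol. The way back has a 58.7 kcal/mol reverse barrier above the product.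

The answer: a barrier of 65.4 kcal/mol above the reactant at B97-D3/def2-mSVP; C3-H8 further along than C8-N9 at the transition state.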